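I begin with what the forecaster could see, and what it could not. It saw the structures, the bonds that change, the level and the medium. It saw no number of the calculation. I sit in the same seat and read the drawing.

The step as drawn is this: `C[C@@H]1[C@@H]([N+](=O)[O-])[C@:7]2(C)[N:4]=[CH:9][C@H:2]1[N:8]=[N:6]2>>C[C@@H]1[C@@H]([N+](=O)[O-])[C:7](C)=[N:4][CH:9]=[CH:2]1.[N:8]#[N:6]`

As drawn, from left to right, this step is a retro-Diels-Alder loss of dinitrogen from the bicyclic adduct of an azine and an alkene.

I read the reactant atom by atom. C7 carries a methyl group and binds N4, N6 and the ring carbon that bears the nitro group. N4 is double-bonded to C9. C9 carries a hydrogen and binds C2. C2 also carries a hydrogen, and it binds N8 and the ring carbon that bears the other methyl group. C7 has no hydrogen. N8 and N6 are double-bonded to each other, and they link C2 to C7.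

Now the changes. C7-N6 breaks. N8-C2 breaks. N6-N8 rises to the triple bond of dinitrogen. C7-N4 rises to a double bond. C2-C9 rises to a double bond. C9-N4 drops to a single bond. Both breaking bonds end on the same pair of nitrogen atoms, and that pair leaves as `N#N`. The remainder is `CC1=NC=C[C@H](C)[C@H]1[N+](=O)[O-]`.

What would someone expect from this alone? The forecaster reasoned that forming dinitrogen and a conjugated ring should make the step strongly downhill. The forecaster inferred from that an early transition state. The two breaking bonds were not equivalent to the forecaster. The forecaster reasoned that stretching C7-N6 would build partial radical or cationic character on a tertiary carbon next to N4. It expected that bond to run ahead. The forecaster expected N8-C2 to lag, with C2 a secondary carbon bearing a hydrogen. It guessed a length for each bond, with C7-N6 the longer of the two. The forecaster thought that breaking two carbon-nitrogen bonds would find limited compensation at the saddle point. It expected the gain of conjugation to lower the cost. It guessed one figure for the barrier on that reasoning.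

Now I turn to the calculation and take one thing at a time. Lengths come first. I start with the bond at C7. The optimised path has C7-N6 measuring 1.52 Å at the reactant end of the path and C7-N6 measuring 1.81 Å at the transition state. The forecast of 2.25 Å for C7-N6 was 0.44 Å too long.

Now the bond at C2. The calculation has N8-C2 measuring 1.51 Å at the reactant end of the path and N8-C2 measuring 1.82 Å at the transition state. On the side of C2, the forecast of 1.95 Å for N8-C2 was 0.13 Å too long, which counts as a hit. I set the two side by side. C7-N6 at the transition state, 1.81 Å, and N8-C2, 1.82 Å, are about the same.

I want a second measure. By bond order is meant the Wiberg bond order in the IAO basis, by charge the IAO charge, at B3LYP-D3(BJ)/def2-SVP. I apply it to the two breaking bonds. The bond order of C7-N6 at the transition state, 0.57, and that of N8-C2, 0.59, are about the same. C7-N6 and N8-C2 are about equally far along at the transition state. Across the rest of the list I read a C7-N4 bond order of 1.25 at the transition state, an N6-N8 bond order of 2.33 and a C2-C9 bond order of 1.24. The remaining one is a C9-N4 bond order of 1.58. What share of the change is done? The two breaking bonds have made 37% of their change in bond order on average. The blind forecast that the transition state would be early holds: this is an early transition state.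

And the course of the path? Along the path the bonds change in one stage. Along the path N8-C2 and C7-N6 change together.

That leaves the energy. Unless something else is named, an energy here is an electronic energy at ωB97M-V/def2-TZVP on geometries from B3LYP-D3(BJ)/def2-SVP in the gas phase, and a barrier is counted from the minimum at the reactant end of the path. The overall balance comes first: the step carries a reaction energy of -38.4 kcal/mol in electronic energy between the minima at the two ends of the path at ωB97M-V/def2-TZVP//B3LYP-D3(BJ)/def2-SVP in the gas phase. Next I look at the surroundings. Going from the gas phase to a conductor-like polarizable continuum model of acetonitrile at B3LYP-D3(BJ)/def2-SVP, in electronic energy, raises the barrier, counted from the reactant at its lowest located minimum, by 2.1 kcal/mol. Going from the gas phase to a conductor-like polarizable continuum model of toluene at B3LYP-D3(BJ)/def2-SVP, in electronic energy, raises the barrier, counted from the reactant at its lowest located minimum, by 1.1 kcal/mol.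

Then the climb itself, method by method. The barrier in electronic energy above the minimum at the reactant end of the path in the gas phase, always with the saddle point and the minima on both sides as optimised at B3LYP-D3(BJ)/def2-SVP, comes to 6.4 kcal/mol at B3LYP-D3(BJ)/def2-SVP, 5.2 kcal/mol at B3LYP-D3(BJ)/def2-TZVP, 9.2 kcal/mol at M06-2X/6-31G(d), 8.5 kcal/mol at M06-2X/def2-TZVP and 10.0 kcal/mol at ωB97M-V/def2-TZVP. The blind forecast of 31.0 kcal/mol for the barrier in electronic energy above the minimum at the reactant end of the path at ωB97M-V/def2-TZVP//B3LYP-D3(BJ)/def2-SVP in the gas phase was 21.0 kcal/mol too high.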